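In `O=[c:7]1[o:6][c:8](-c2ccccc2)[n:2][n:1]1-c1cccc(Cl)c1>>O=[C:7]=[O:6].Clc1cccc([N-:1][N+:2]#[C:8]c2ccccc2)c1`, a phenyl group sits on C8 and a chlorophenyl group on N1, with the chlorine meta to the ring carbon attached to N1. Next to these substituted atoms stand C7, which carries a carbonyl oxygen outside the ring, and N2, which carries no group. The reactant is a neutral heterocycle with a five-membered ring. Its ring atoms run from C7 through O6 to C8, on to N2 and N1, and back to C7; C8 and N2 are joined by a double bond, and O6 and N1 are each singly bonded to C7. The ring comes apart at two bonds: C8-O6 breaks and N1-C7 breaks. This releases C7 with its two oxygens as a molecule of carbon dioxide, in which C7-O6 rises to a double bond. The remaining atoms form a neutral open-chain molecule with C8, N2 and N1 in a row, in which C8-N2 rises to a triple bond. N2 now bears a formal positive charge and N1 a formal negative charge.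

A card (the numbers of one class's reactions, counted together) of this reaction's class rests on 33 reactions that we have computed ourselves; each is, as drawn, a loss of carbon dioxide from a 1,3,4-oxadiazol-2(3H)-one to a nitrile imine; these reactions all start from a 1,3,4-oxadiazol-2(3H)-one with a methyl, phenyl or pentafluorophenyl group at position 5 and a carbon-bound group on the nitrogen at position 3. All energies here are electronic, at ωB97M-V/def2-TZVP//B3LYP-D3(BJ)/def2-SVP in the gas phase, and a barrier is measured from the minimum at the reactant end of the path. From 57.3 kcal/mol to 60.1 kcal/mol run the middle eight tenths of the card's barriers; the median of all is 59.2 kcal/mol. Estimating each member by the median of all the others gives a mean absolute error of 0.9 kcal/mol, and 88% of the members come out within two kcal/mol. For this reaction the estimate, the median of the other members, is 59.1 kcal/mol. Computed, this reaction's barrier comes to 59.9 kcal/mol. Of the card's barriers eight in ten fill a range, and this one lies inside it. The estimate stands 0.8 kcal/mol too low, which is about as large as the 0.9 kcal/mol that the card errs by on the mean. At the saddle point, in eight of ten of the card's reactions C8-O6 measures between 2.27 Å and 2.46 Å; the card's estimate is 2.30 Å, the calculated length 2.29 Å; in eight of ten of the card's reactions N1-C7 measures between 1.66 Å and 1.78 Å; the card's estimate is 1.76 Å, the calculated length 1.78 Å.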